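`CC(C)(C)[N:7]=[N+:2]=[N-:4].C[C:3]#[C:8]Br>>CC(C)(C)[n:7]1[n:2][n:4][c:3](C)[c:8]1Br`

`Fc1ccc([N:7]=[N+:2]=[N-:4])cc1.C[C:3]#[C:8]Br>>C[c:3]1[n:4][n:2][n:7](-c2ccc(F)cc2)[c:8]1Br`

The pair shown is made of two reactions of a single class: from left to right as drawn, a 1,3-dipolar cycloaddition of an azide to an alkyne each time.

The tert-butyl member and the 4-fluorophenyl member share one alkyne, with a methyl group on C3 and a bromine atom on C8. On the left-hand side of each reaction stand two separate molecules: this alkyne and an organic azide, whose nitrogen chain runs N7, N2, N4, with a positive formal charge on N2 and a negative one on N4. On the right-hand side stands one neutral molecule, a triazole whose ring of five atoms runs N7, N2, N4, C3, C8. The right-hand side has two bonds that the left-hand side lacks: N7-C8 forms and N4-C3 forms. No bonded pair of atoms is parted, while the triple bond between C3 and C8 and both formal charges are gone. The one changed group is the substituent on N7: a tert-butyl group in the tert-butyl member, a 4-fluorophenyl group in the 4-fluorophenyl member. On both sides of each reaction, a carbon atom of this group is bonded directly to N7, an atom that gains a bond. On the right-hand side, the group therefore stands on the ring nitrogen next to the bromine-bearing C8. The fluorine atom of the 4-fluorophenyl member stands para to N7 on the benzene ring.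

The same structures, those optimised at B3LYP-D3(BJ)/def2-SVP, are used at both levels; two reaction energies within 1.0 kcal/mol of each other are too close to call; otherwise the more negative one is named as the lower; one definition serves both members: right-hand side less left-hand side, taken between the separate, relaxed molecules of the two sides; neither the kind of energy nor the medium changes: each number is an electronic reaction energy in the gas phase.

At B3LYP/def2-SVP, -64.5 kcal/mol is computed as the reaction energy of the tert-butyl member, -63.1 kcal/mol as that of the 4-fluorophenyl member; the difference comes to 1.4 kcal/mol, and the lower value belongs to the tert-butyl member.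

For the reaction energy at B3LYP-D3(BJ)/def2-SVP the calculation returns -73.3 kcal/mol for the tert-butyl member and -71.1 kcal/mol for the 4-fluorophenyl member, so that the tert-butyl member lies 2.2 kcal/mol lower.

Run the 4-fluorophenyl member's reaction forwards and the tert-butyl member's backwards, on paper: the energy of that exchange is the 4-fluorophenyl member's reaction energy less the tert-butyl member's.

Between B3LYP/def2-SVP and B3LYP-D3(BJ)/def2-SVP the shifts in reaction energy are -8.8 kcal/mol for the tert-butyl member, -8.0 kcal/mol for the 4-fluorophenyl member; the difference was +1.4 kcal/mol and becomes +2.2 kcal/mol: a change of 0.8 kcal/mol.

Within the class (420 counted pairs from 327 reactions), the median sizes are 6.4 kcal/mol for the shift of a reaction energy and 0.5 kcal/mol for the change of a difference; in eight pairs out of ten the change stays at 1.0 kcal/mol or less; for the 267 pairs that can be ranked at B3LYP/def2-SVP, the ranking at B3LYP-D3(BJ)/def2-SVP is the same in 229, reversed in 3 and too close to call in 35; this pair was itself counted.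

For a pair of the class that was not counted, the difference at B3LYP/def2-SVP serves as the estimate at B3LYP-D3(BJ)/def2-SVP, to within 1.0 kcal/mol eight times out of ten; the lower member stays the lower in 229 of 267 pairs that can be ranked; the 0.5 kcal/mol of a difference compares with 6.4 kcal/mol for a reaction energy on its own: at least double; agreement between the two settings is counted; the accuracy of either level is a separate matter.

The rule, applied to this pair, misses by 0.8 kcal/mol, within the 1.0 kcal/mol allowed; the ranking is the same both times: the tert-butyl member lies lower at B3LYP/def2-SVP and at B3LYP-D3(BJ)/def2-SVP.

How often such an estimate holds was counted on some computed cases of the class; for further cases it may hold less often.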